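Two groups frame the reacting atoms in `CCOc1ccc[n:6]c1.C1CC1[CH2:7][Br:1]>>CCOc1ccc[n+:6]([CH2:7]C2CC2)c1.[Br-:1]`. On the left, N6 is the nitrogen of a six-membered aromatic ring. The ethoxy group stands meta to it, with one ring carbon between the nitrogen and the carbon that bears the oxygen. C7 is a methylene carbon, and it carries Br1 and a three-membered cyclopropyl ring. The N6-C7 bond forms and the C7-Br1 bond breaks, in the same step. The left side holds two neutral molecules; the right side holds a cation with its formal charge on N6 and a bromide anion.

The step drawn here, read from left to right, is a Menshutkin-type alkylation of an azine at nitrogen by an alkyl halide.

The forecaster reasoned that the meta ethoxy group should lower the nucleophilicity of N6 by a small amount. That should raise the barrier slightly. The forecaster judged that the cyclopropyl ring would do little to obstruct the path to C7. Bromide was expected to leave readily, and the forecaster concluded that the barrier should be the one it associated with pyridines and primary bromides in a polar aprotic medium. For the reaction energy, the forecaster assumed that the polar medium would stabilise the new ions enough to carry the step downhill. It reasoned that the ethoxy group should trim that gain slightly.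

How high, then, is the climb? Before any height can be given, the count needs a convention: what follows is electronic energy at ωB97M-V/def2-TZVP on geometries from B3LYP-D3(BJ)/ma-def2-SVP (with p functions on hydrogen) in a conductor-like polarizable continuum model of acetonitrile wherever nothing else is named, with each barrier counted from the separated molecules; the geometries were optimised in that medium too. On that footing the calculation arrives at a 15.7 kcal/mol barrier in electronic energy above the separated molecules at ωB97M-V/def2-TZVP//B3LYP-D3(BJ)/ma-def2-SVP (with p functions on hydrogen) in a conductor-like polarizable continuum model of acetonitrile. The blind forecast of 25.0 kcal/mol for the barrier in electronic energy above the separated molecules at ωB97M-V/def2-TZVP//B3LYP-D3(BJ)/ma-def2-SVP (with p functions on hydrogen) in a conductor-like polarizable continuum model of acetonitrile lies 9.3 kcal/mol over the calculated value.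

From where is that climb counted? Two partners offer two zeros: the separated molecules and the complex that they form. The second count yields an 18.3 kcal/mol barrier in electronic energy above the complex of the two partners at ωB97M-V/def2-TZVP//B3LYP-D3(BJ)/ma-def2-SVP (with p functions on hydrogen) in a conductor-like polarizable continuum model of acetonitrile. The two zeros can also be compared directly on the level used for the geometries. Here counted from the complex of the two partners the barrier in electronic energy at B3LYP-D3(BJ)/ma-def2-SVP (with p functions on hydrogen) in a conductor-like polarizable continuum model of acetonitrile is 3.7 kcal/mol higher than counted from the separated molecules. One caution: in a basis of this size each partner borrows the other's basis functions once the two are close, which lowers the complex and the transition state by a few kcal/mol against the separated molecules (basis-set superposition).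

The level of theory can be varied next, while the geometries stay as they are. Each functional then assigns its own energies to one and the same saddle point and its minima. The barrier in electronic energy above the separated molecules in a conductor-like polarizable continuum model of acetonitrile, always with the saddle point and the minima on both sides as optimised at B3LYP-D3(BJ)/ma-def2-SVP (with p functions on hydrogen), comes to 9.4 kcal/mol at B3LYP-D3(BJ)/ma-def2-SVP (with p functions on hydrogen), 16.2 kcal/mol at M06-2X/def2-TZVP, 15.7 kcal/mol at ωB97X-D/def2-TZVP and 15.7 kcal/mol at ωB97M-V/def2-TZVP.

The last variation concerns the medium, again on unchanged geometries, with three continuum models in turn. For the first of them, going from the gas phase to a conductor-like polarizable continuum model of dichloromethane at B3LYP-D3(BJ)/ma-def2-SVP (with p functions on hydrogen), both on the geometries optimised in a conductor-like polarizable continuum model of acetonitrile, in electronic energy, lowers the barrier, counted from the separated molecules, by 5.6 kcal/mol. With the model used for the geometries, going from the gas phase to a conductor-like polarizable continuum model of acetonitrile at B3LYP-D3(BJ)/ma-def2-SVP (with p functions on hydrogen), both on the geometries optimised in a conductor-like polarizable continuum model of acetonitrile, in electronic energy, lowers the barrier, counted from the separated molecules, by 6.3 kcal/mol. A third model completes the series, and going from the gas phase to a conductor-like polarizable continuum model of water at B3LYP-D3(BJ)/ma-def2-SVP (with p functions on hydrogen), both on the geometries optimised in a conductor-like polarizable continuum model of acetonitrile, in electronic energy, lowers the barrier, counted from the separated molecules, by 6.5 kcal/mol.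

What remains is where the step leads. The step delivers a -17.0 kcal/mol reaction energy in electronic energy between the separate, relaxed molecules of the two sides at ωB97M-V/def2-TZVP//B3LYP-D3(BJ)/ma-def2-SVP (with p functions on hydrogen) in a conductor-like polarizable continuum model of acetonitrile. The blind forecast of -9.0 kcal/mol for the reaction energy in electronic energy between the separate, relaxed molecules of the two sides at ωB97M-V/def2-TZVP//B3LYP-D3(BJ)/ma-def2-SVP (with p functions on hydrogen) in a conductor-like polarizable continuum model of acetonitrile lies 8.0 kcal/mol over the calculated value. The path ends at a -19.6 kcal/mol reaction energy in electronic energy between the minima at the two ends of the path at ωB97M-V/def2-TZVP//B3LYP-D3(BJ)/ma-def2-SVP (with p functions on hydrogen) in a conductor-like polarizable continuum model of acetonitrile. The same two minima carry a -22.3 kcal/mol reaction energy in electronic energy between the minima at the two ends of the path at B3LYP-D3(BJ)/ma-def2-SVP (with p functions on hydrogen) in a conductor-like polarizable continuum model of acetonitrile.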